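How close can someone get, from the structures alone, to the barrier and the transition state of `C/[CH:1]=[CH:9]/[CH:7]=[O:8].C/[CH:5]=[CH:3]/c1ccco1>>C[C@H:1]1[CH:9]=[CH:7][O:8][C@H:3](c2ccco2)[C@H:5]1C`?

The forecaster thought that O8 and C1 would be the two ends of a four-atom unit and that C3 and C5 would supply the two-carbon partner. Hold that thought for a moment, and let us read the drawing together.

The step drawn here, read from left to right, is a hetero-Diels-Alder reaction of a heterodiene with an alkene.

Partner A is `C/[CH:1]=[CH:9]/[CH:7]=[O:8]`, which bears C1, C7, O8 and C9, and partner B is `C/[CH:5]=[CH:3]/c1ccco1`, which bears C3 and C5. Partner A carries a methyl group on C1 and ends in the oxygen O8, and partner B carries a methyl group on C5 and the furan ring on C3. In the drawing C1-C5 and O8-C3 are the two new bonds, so a ring closes through O8, C7, C9, C1, C5 and C3. That product ring holds six atoms. C1-C9 drops to a single bond, C7-O8 drops to a single bond, C5-C3 drops to a single bond, and C9-C7 rises to a double bond.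

With the drawing in hand, let us follow the rest of the reasoning. The forecaster reasoned that the oxygen-bearing unit should be electron-poor and that the furan ring should make the alkene electron-rich. It reasoned that this polarity would make the two new bonds form very unequally. The forecaster argued that positive character should build at C3 next to the furan ring. It thought that the furan ring would spread that charge, and that O8-C3 could then lag behind C1-C5. The forecaster expected C1-C5 to be the shorter of the two forming bonds at the transition state and O8-C3 to be the longer.

The height of the barrier came next. The forecaster judged the alkene to be moderately activated. It reasoned that the methyl groups on the two partners would add cost and would leave the alkene less exposed. From those two points the forecaster reasoned its way to a figure for the barrier above the complex of the two partners. The forecaster pictured one bond advanced and the other at its start, and it concluded that the transition state would be central.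

Now let us turn to the calculation, one item at a time. The setting, unless another is named: free energy (harmonic, 1 M), ωB97M-V/def2-TZVP//B3LYP-D3(BJ)/def2-SVP, the gas phase, with a barrier measured from the complex of the two partners.

Start with the geometry. How long is the forming bond between the two carbons? The optimised structure has a C1-C5 distance of 1.94 Å at the transition state. The forecast of 2.05 Å for C1-C5 is 0.11 Å longer than the calculated value and counts as a hit.

And the forming bond to oxygen? Here the structure shows an O8-C3 distance of 2.31 Å. The forecast of 2.60 Å for O8-C3 is 0.29 Å longer than the calculated value. For scale, the optimised product has a C1-C5 distance of 1.55 Å at the product end of the path and an O8-C3 distance of 1.43 Å.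

Next comes the question of how far each bond has travelled. Charges are IAO charges and bond orders are Wiberg bond orders in the IAO basis, at B3LYP-D3(BJ)/def2-SVP. The calculation assigns a C1-C5 bond order of 0.54 at the transition state and an O8-C3 bond order of 0.21. C1-C5 has made 56% of its change in bond order, and O8-C3 has made 22% of its change in bond order. The two forming bonds have made 39% of their change in bond order on average. The blind forecast that the transition state would be central does not hold: this is an early transition state.

Let us stay with the sequence of the bonds for a moment. C1-C5 is further along than O8-C3 at the transition state, and along the path C1-C5 changes before O8-C3. The path has a single stage. Around the ring, the structure has a C1-C9 bond order of 1.30 at the transition state, a C7-O8 bond order of 1.55 and a C5-C3 bond order of 1.34. Alongside them stands a C9-C7 bond order of 1.36.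

Turn now to the frontier orbitals. Partner B has the HOMO of partner B at -5.6 eV at B3LYP-D3(BJ)/def2-SVP, and partner A has the LUMO of partner A at -1.8 eV at B3LYP-D3(BJ)/def2-SVP. The gap from the HOMO of partner B to the LUMO of partner A at B3LYP-D3(BJ)/def2-SVP, 3.8 eV, is smaller than the gap from the HOMO of partner A to the LUMO of partner B at B3LYP-D3(BJ)/def2-SVP, 6.2 eV.

What does the distortion of the two partners cost? The electronic distortion energy of partner B at B3LYP-D3(BJ)/def2-SVP in the gas phase, 13.6 kcal/mol, is smaller than that of partner A, 21.5 kcal/mol.

Now the energy of the whole step. The step as a whole carries a reaction energy of -10.7 kcal/mol at ωB97M-V/def2-TZVP//B3LYP-D3(BJ)/def2-SVP in the gas phase, in free energy (harmonic, 1 M), between the minima at the two ends of the path.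

Last comes the climb itself. With the saddle point and the minima on both sides kept as optimised at B3LYP-D3(BJ)/def2-SVP, the barrier in free energy (harmonic, 1 M) above the complex of the two partners in the gas phase comes to 28.1 kcal/mol at B3LYP-D3(BJ)/def2-SVP, 28.1 kcal/mol at B3LYP-D3(BJ)/6-31G(d), 31.6 kcal/mol at M06-2X/6-311+G(d,p), 33.6 kcal/mol at ωB97X-D/def2-TZVP and 33.2 kcal/mol at ωB97M-V/def2-TZVP. The blind forecast of 30.0 kcal/mol for the barrier in free energy (harmonic, 1 M) above the complex of the two partners at ωB97M-V/def2-TZVP//B3LYP-D3(BJ)/def2-SVP in the gas phase lies 3.2 kcal/mol under the calculated value.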